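Which groups sit at the reacting atoms of `C1C[C:4](=[O+:9][O-:1])C1>>C1C[C:4]2(C1)[O:1][O:9]2`? C4 stands in a carbon ring and bears no hydrogen. It is double-bonded to O9, which carries a formal plus charge. O1 ends the chain on O9 and carries a formal minus charge.

What are the two molecules? The left-hand one, `[O-][O+]=C1CCC1`, has a four-membered carbon ring with a two-oxygen chain on one ring carbon. The right-hand one, `C1CC2(C1)OO2`, has that four-membered carbon ring and a three-membered ring of one carbon and two oxygen atoms, the two rings sharing the one carbon.

The step drawn here, read from left to right, is a closure of a carbonyl oxide to a dioxirane.

Which bonds differ between the two sides? C4-O1 forms, a new bond between the chain end and the ring carbon. C4-O9 drops to a single bond. No atom leaves, and the drawing shows no bond lost entirely.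

What becomes of the formal charges? The product as drawn carries none, and O1 and O9 each have two single bonds.

Geometries, harmonic frequencies and energies are all computed at B3LYP-D3(BJ)/def2-SVP in the gas phase; a reaction energy here is the product side's energy less the reactant side's, taken between the reactant and the product, each at its lowest located minimum; throughout this class one molecule becomes another; 298.15 K, every species an ideal gas at 1 atm; the entropy term means minus the temperature times the entropy of the product side less that of the reactant side, so lost entropy shows as a plus. The electronic reaction energy of this step, -21.7 kcal/mol, becomes -20.7 kcal/mol in free energy: the correction amounts to +1.0 kcal/mol. By itself the entropy term is +0.6 kcal/mol: no molecule is gained or lost, so almost none of the free motion becomes vibration, or vibration free motion; zero-point energy and thermal enthalpy make up the other +0.4 kcal/mol of the correction. Leaving the class aside and counting all 17,607 computed steps in which one molecule becomes another, none larger than 26 non-hydrogen atoms, +0.1 kcal/mol is the median correction, and from -1.6 kcal/mol to +3.1 kcal/mol lie four in five; for a step whose class is not counted, that gives the rule by the count of molecules: the electronic reaction energy as it stands, margin 3.0 kcal/mol. Counting this class alone, 32 steps give a median correction of +1.1 kcal/mol, four in five between +0.3 kcal/mol and +1.6 kcal/mol; this step's own correction lies inside that range. For a further step of the class: add 1.1 kcal/mol to its electronic reaction energy to obtain the one in free energy; margin 0.8 kcal/mol, that range's farthest reach from its median, which covers at least four in five of the counted steps; the margins told here describe the correction's spread, not the reaction energy's accuracy; 0.8 kcal/mol on a median correction of 1.1 kcal/mol: more than half: what the class adds for a further step is the direction of the correction more than a number. On this step the rule by the count of molecules adds nothing: -21.7 kcal/mol against -20.7 kcal/mol computed, 1.0 kcal/mol apart, inside the count's margin of 3.0 kcal/mol. With the class's median instead, -21.7 kcal/mol plus 1.1 kcal/mol makes -20.6 kcal/mol, 0.1 kcal/mol away from the computed -20.7 kcal/mol, inside the class's margin of 0.8 kcal/mol; here the class's rule comes nearer.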